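`CC(=O)[C:1](C)=[N+:5]=[N-:6].N#C[C:7]#[CH:8]`

Notes to self on this cycloaddition. Bonds to make: C1-C7 forms and N6-C8 forms. Nothing on the list is marked as breaking. The whole step, labelled, is `CC(=O)[C:1](C)=[N+:5]=[N-:6].N#C[C:7]#[CH:8]>>CC(=O)[C@@:1]1(C)[N:5]=[N:6][CH:8]=[C:7]1C#N`.

Reading the structures. In `CC(=O)[C:1](C)=[N+:5]=[N-:6]` C1 carries an acetyl group, a methyl group and the diazo unit N5, N6. In `N#C[C:7]#[CH:8]` the alkyne carbon C7 bears the cyano group, and C8 is the end with a hydrogen. C1 joins to C7 and N6 joins to C8, so a ring closes in `CC(=O)[C@@:1]1(C)[N:5]=[N:6][CH:8]=[C:7]1C#N`. As drawn, C1-N5 drops to a single bond. C7-C8 goes from triple to double in the drawing. At the saddle point the reacting atoms form a ring of five atoms, and the acetyl carbonyl group is s-cis to the C1-N5 bond.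

Bookkeeping: the saddle point and the minima on both sides were optimised at B3LYP-D3(BJ)/def2-SVP in the gas phase. Every other level below is a single point on those geometries.

Questions to keep open. How high is the barrier at the geometry's own level? What do the other levels give for the same saddle point? How large is each shift, and which way does it go?

Convention before any energy: energies are given in electronic energy at B3LYP-D3(BJ)/def2-SVP in the gas phase, unless something else is named, and a barrier is counted from the separated molecules. For the approach of the two molecules the calculation gives a barrier in electronic energy above the separated molecules at B3LYP-D3(BJ)/def2-SVP in the gas phase that comes to 12.2 kcal/mol.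

Now the other levels, one after another by name. Keeping the name and swapping the basis set, I get a barrier in electronic energy above the separated molecules at B3LYP-D3(BJ)/def2-TZVP//B3LYP-D3(BJ)/def2-SVP in the gas phase that comes to 14.7 kcal/mol. Next in my order comes a barrier in electronic energy above the separated molecules at PBE0-D3(BJ)/def2-TZVP//B3LYP-D3(BJ)/def2-SVP in the gas phase that comes to 12.8 kcal/mol. Then there is a barrier in electronic energy above the separated molecules at M06-2X/6-311+G(d,p)//B3LYP-D3(BJ)/def2-SVP in the gas phase that comes to 14.2 kcal/mol. The final entry is a barrier in electronic energy above the separated molecules at ωB97X-D/6-311+G(d,p)//B3LYP-D3(BJ)/def2-SVP in the gas phase that comes to 15.2 kcal/mol.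

Reaction energies, kept apart from the barriers. At the geometry's own level ring closure comes with a -45.4 kcal/mol reaction energy in electronic energy between the separate, relaxed molecules of the two sides at B3LYP-D3(BJ)/def2-SVP in the gas phase. The single points then yield a -40.3 kcal/mol reaction energy in electronic energy between the separate, relaxed molecules of the two sides at B3LYP-D3(BJ)/def2-TZVP//B3LYP-D3(BJ)/def2-SVP in the gas phase. After that I note a -50.6 kcal/mol reaction energy in electronic energy between the separate, relaxed molecules of the two sides at PBE0-D3(BJ)/def2-TZVP//B3LYP-D3(BJ)/def2-SVP in the gas phase. The next level has a -47.4 kcal/mol reaction energy in electronic energy between the separate, relaxed molecules of the two sides at M06-2X/6-311+G(d,p)//B3LYP-D3(BJ)/def2-SVP in the gas phase. The list closes with a -49.5 kcal/mol reaction energy in electronic energy between the separate, relaxed molecules of the two sides at ωB97X-D/6-311+G(d,p)//B3LYP-D3(BJ)/def2-SVP in the gas phase.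

Shifts against the geometry's own level, same order. In electronic energy in the gas phase, the change from B3LYP-D3(BJ)/def2-SVP to B3LYP-D3(BJ)/def2-TZVP//B3LYP-D3(BJ)/def2-SVP raises the barrier, counted from the separated molecules, by 2.5 kcal/mol. In electronic energy in the gas phase, the change from B3LYP-D3(BJ)/def2-SVP to PBE0-D3(BJ)/def2-TZVP//B3LYP-D3(BJ)/def2-SVP moves the barrier, counted from the separated molecules, by 0.6 kcal/mol, which counts as about the same. In electronic energy in the gas phase, the change from B3LYP-D3(BJ)/def2-SVP to M06-2X/6-311+G(d,p)//B3LYP-D3(BJ)/def2-SVP raises the barrier, counted from the separated molecules, by 2.0 kcal/mol. In electronic energy in the gas phase, the change from B3LYP-D3(BJ)/def2-SVP to ωB97X-D/6-311+G(d,p)//B3LYP-D3(BJ)/def2-SVP raises the barrier, counted from the separated molecules, by 3.0 kcal/mol.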